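The bonds to make in `Clc1ccc([C:5]#[N+:1][S-:8])cc1.C/[CH:4]=[CH:6]\C=O>>C[C@H:4]1[C:5](c2ccc(Cl)cc2)=[N:1][S:8][C@H:6]1C=O` are C5-C4 and S8-C6. I commit to those two and move on. C4-C6 drops to a single bond. C5-N1 is triple on the left and double on the right.

Now the atoms, one at a time. In the left molecule C5 carries the chlorophenyl ring, with the chlorine para to C5. C5 is joined to N1, and N1 is joined to S8. N1 bears the formal plus charge and S8 bears the formal minus charge. In the right molecule C4 and C6 are the two alkene carbons, and each carries one hydrogen. C4 carries a methyl group. C6 carries the aldehyde group.

The product drawing settles the pairing: C5 goes with C4, and S8 goes with C6. C5 keeps the chlorophenyl ring, C4 keeps the methyl group, and C6 keeps the aldehyde group. N1 stays bonded to S8. The product as drawn holds a five-membered ring.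

As drawn, from left to right, this step is a 1,3-dipolar cycloaddition of a nitrile sulfide to an alkene.

The drawing gives me the ends. It leaves the path open. Does the path run through a single stage, or through several?

The path has a single stage.

Now I need numbers. The level is B3LYP-D3(BJ)/def2-SVP in the gas phase and the energies are given in electronic energy, unless something else is named; a barrier is counted from the complex of the two partners. By bond order is meant the Wiberg bond order in the IAO basis.

The two bonds I watch are C5-C4 and S8-C6. What distances do they show on the way up?

In the calculation, at 26% of the stretch of the path in which the bonds change the electronic energy at B3LYP-D3(BJ)/def2-SVP in the gas phase is 13.0 kcal/mol above the complex of the two partners, with C5-C4 at 2.31 Å (bond order 0.22), S8-C6 at 2.83 Å (0.14).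

I want the top of the climb next. Where does the transition state lie?

The transition state lies at 33% of the stretch of the path in which the bonds change. Judged by how far the bond changes have come, the transition state is early.

How high is that saddle point?

The calculation gives a barrier in electronic energy above the complex of the two partners at B3LYP-D3(BJ)/def2-SVP in the gas phase that comes to 13.5 kcal/mol. Beside it I set a barrier in electronic energy above the complex of the two partners at ωB97M-V/def2-TZVP//B3LYP-D3(BJ)/def2-SVP in the gas phase that comes to 16.3 kcal/mol.

I go on toward the right-hand side of the drawing and read S8-C6 and C5-C4 once more.

On the computed path, at 97% of the stretch of the path in which the bonds change the electronic energy at B3LYP-D3(BJ)/def2-SVP in the gas phase is 20.6 kcal/mol below the complex of the two partners, with C5-C4 at 1.55 Å (bond order 0.96), S8-C6 at 2.07 Å (0.83). At 97% of that stretch the path is not yet at its end: the energy there lies 6.5 kcal/mol above the minimum at the product end of the path. Overall, the calculation finds a -27.1 kcal/mol reaction energy in electronic energy between the minima at the two ends of the path at B3LYP-D3(BJ)/def2-SVP in the gas phase. On the same geometries the more reliable ωB97M-V/def2-TZVP gives this step a reaction energy of -38.5 kcal/mol.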